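In `C[C:10]1=[CH:6][CH:5]=[CH:8][CH2:2][S:3](=O)(=O)[CH2:7]1>>C[C:10](/[CH:6]=[CH:5]\[CH:8]=[CH2:2])=[CH2:7].O=[S:3]=O`, two oxygen atoms sit on the sulfur S3, and the two carbons bound to it, C2 and C7, are both methylene groups. C7 is attached to C10, which carries the methyl group and is doubly bonded to C6. C2 is attached to C8, which carries one hydrogen and is doubly bonded to C5. A single bond joins C5 to C6, each of them with one hydrogen, and the ring as drawn has seven members, six carbons and one sulfur. The step drawn here, read from left to right, is a cheletropic loss of sulfur dioxide from a 2,7-dihydrothiepine 1,1-dioxide to a hexa-1,3,5-triene whose middle double bond is cis along the chain. Two bonds break, C2-S3 and C7-S3, and the ring opens. C2-C8 rises to a double bond, and C10-C7 rises to a double bond. C5-C6 rises to a double bond. C8-C5 drops to a single bond, and C6-C10 drops to a single bond. The open chain `[CH2:2]=[CH:8]/[CH:5]=[CH:6]\[C:10](=[CH2:7])C` has methylene ends at C2 and C7, each bearing a double bond to carbon where sulfur stood, and its new middle double bond lies between C5 and C6. S3 is bound to its two oxygen atoms alone in `O=S=O`. In this class one molecule passes through the saddle point; level, geometries and harmonic frequencies: B3LYP-D3(BJ)/def2-SVP; an ideal gas, 298.15 K, 1 atm; barriers count from the reactant at its lowest located minimum. To reach a free energy of activation the electronic barrier is corrected for zero-point energy, for thermal enthalpy and, through minus the temperature times its change, for entropy. This step's barrier: 20.0 kcal/mol in electronic energy, 16.7 kcal/mol in free energy; the correction is -3.3 kcal/mol. By itself the entropy term is -1.2 kcal/mol: on one molecule's way to the saddle point, translation and nearly all rotation stay as they were. 109 steps counted for the class: a median correction of -4.0 kcal/mol, four in five between -4.7 kcal/mol and -3.1 kcal/mol; this step's correction lies inside that range. An estimate for a further step of the class: its electronic barrier with 4.0 kcal/mol taken off, give or take 0.9 kcal/mol; at least four counted steps in five bear that out. What the median correction gives here, 16.0 kcal/mol, misses the computed 16.7 kcal/mol by 0.7 kcal/mol: inside the margin. With the geometries unchanged, a better level, ωB97M-V/def2-TZVP, gives this step an electronic barrier of 37.4 kcal/mol.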